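How far does the barrier of this sulfur rearrangement differ from one level of theory to the next?

Let us begin with the drawing, since everything else rests on it: `O=[N+]([O-])c1ccc([C:8]([S:7][CH2:5][CH:9]=[CH2:2])=[CH2:6])cc1>>O=[N+]([O-])c1ccc([C:8](=[S:7])[CH2:6][CH2:2][CH:9]=[CH2:5])cc1`. On the left, C8 carries three things: a benzene ring with a nitro group in the para position, the sulfur S7, and a double bond to the methylene carbon C6. S7 has a second neighbour, the methylene carbon C5. C5 is joined to C9, and C9 has a double bond to the terminal methylene C2. On the right, S7 is bound to C8 alone, and the chain from C8 runs through C6 and C2 to C9 and C5.

So, reading the two sides against each other, C6-C2 forms and S7-C5 breaks. C8-S7 rises to a double bond, as does C5-C9, while C6-C8 drops to a single bond and C9-C2 drops to a single bond. As drawn, from left to right, this step is a Claisen-type [3,3]-sigmatropic rearrangement of an allyl vinyl or allyl aryl ether, sulfide or amine.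

The saddle point for this step and the minima on both sides were optimised at B3LYP-D3(BJ)/def2-SVP, and every other level is a single point on those geometries. At the saddle point the reacting atoms form a ring of six atoms, in a boat shape.

Now your question divides into smaller ones. What does each other level do to the barrier? How high is the barrier at each level? And what is the reaction energy at each? For everything that comes, energies are given in electronic energy at B3LYP-D3(BJ)/def2-SVP in the gas phase and a barrier is counted from the reactant at its lowest located minimum, unless something else is named.

Take the levels with another basis set to begin with. In electronic energy in the gas phase, the change from B3LYP-D3(BJ)/def2-SVP to B3LYP/6-31G(d)//B3LYP-D3(BJ)/def2-SVP moves the barrier, counted from the reactant at its lowest located minimum, by 0.3 kcal/mol: the two values count as about the same (this shift includes the effect of dropping the dispersion correction). The next one has its own basis set and keeps the dispersion term in its name, and here, in electronic energy in the gas phase, the change from B3LYP-D3(BJ)/def2-SVP to B3LYP-D3(BJ)/6-31G(d)//B3LYP-D3(BJ)/def2-SVP moves the barrier, counted from the reactant at its lowest located minimum, by 0.7 kcal/mol: the two values count as about the same. One further basis set remains. In electronic energy in the gas phase, the change from B3LYP-D3(BJ)/def2-SVP to B3LYP-D3(BJ)/def2-TZVP//B3LYP-D3(BJ)/def2-SVP raises the barrier, counted from the reactant at its lowest located minimum, by 1.2 kcal/mol.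

Then we turn to the other functionals, each with the basis set of the geometry's own level. For the first of these, in electronic energy in the gas phase, the change from B3LYP-D3(BJ)/def2-SVP to PBE0-D3(BJ)/def2-SVP//B3LYP-D3(BJ)/def2-SVP raises the barrier, counted from the reactant at its lowest located minimum, by 2.0 kcal/mol. For the second, in electronic energy in the gas phase, the change from B3LYP-D3(BJ)/def2-SVP to ωB97X-D/def2-SVP//B3LYP-D3(BJ)/def2-SVP raises the barrier, counted from the reactant at its lowest located minimum, by 6.8 kcal/mol.

With the shifts told, we can write down the heights themselves, in the same order of levels: on the geometries optimised at B3LYP-D3(BJ)/def2-SVP, the saddle point's and those of the minima on both sides, the barrier in electronic energy above the reactant at its lowest located minimum in the gas phase comes to 24.2 kcal/mol at B3LYP-D3(BJ)/def2-SVP, 24.5 kcal/mol at B3LYP/6-31G(d), 23.5 kcal/mol at B3LYP-D3(BJ)/6-31G(d), 25.4 kcal/mol at B3LYP-D3(BJ)/def2-TZVP, 26.2 kcal/mol at PBE0-D3(BJ)/def2-SVP and 31.0 kcal/mol at ωB97X-D/def2-SVP.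

Now the reaction energies, again in that order, starting from the level of the geometry. The step comes out with a -3.5 kcal/mol reaction energy in electronic energy between the reactant and the product, each at its lowest located minimum at B3LYP-D3(BJ)/def2-SVP in the gas phase. Next comes a -4.5 kcal/mol reaction energy in electronic energy between the reactant and the product, each at its lowest located minimum at B3LYP/6-31G(d)//B3LYP-D3(BJ)/def2-SVP in the gas phase. After it stands a -3.8 kcal/mol reaction energy in electronic energy between the reactant and the product, each at its lowest located minimum at B3LYP-D3(BJ)/6-31G(d)//B3LYP-D3(BJ)/def2-SVP in the gas phase. The calculation then has a -0.7 kcal/mol reaction energy in electronic energy between the reactant and the product, each at its lowest located minimum at B3LYP-D3(BJ)/def2-TZVP//B3LYP-D3(BJ)/def2-SVP in the gas phase. Then comes a -3.9 kcal/mol reaction energy in electronic energy between the reactant and the product, each at its lowest located minimum at PBE0-D3(BJ)/def2-SVP//B3LYP-D3(BJ)/def2-SVP in the gas phase. The series ends with a -4.4 kcal/mol reaction energy in electronic energy between the reactant and the product, each at its lowest located minimum at ωB97X-D/def2-SVP//B3LYP-D3(BJ)/def2-SVP in the gas phase.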